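`C/[N+:2]([CH2-:1])=[CH:6]/[C:5](C)=O.CC(C)[C:7]#[CH:4]`

What happens to the addition of an alkyne across a carbon-nitrogen-carbon unit when the group on C6 is a vinyl group in place of an acetyl group? The acetyl member is drawn as `C/[N+:2]([CH2-:1])=[CH:6]/[C:5](C)=O.CC(C)[C:7]#[CH:4]>>CC(C)[C:7]1=[CH:4][C@@H:6]([C:5](C)=O)[N:2](C)[CH2:1]1`, and the vinyl member as `C=C/[CH:6]=[N+:2](/C)[CH2-:1].CC(C)[C:7]#[CH:4]>>C=C[C@@H:6]1[N:2](C)[CH2:1][C:7](C(C)C)=[CH:4]1`. In both, N2 stands between C1, a methylene end, and C6, and the other reactant is the same alkyne, with C4 as its terminal carbon and C7 bearing the isopropyl group. Two bonds form, C6-C4 and C1-C7, and a five-membered ring closes. The one change sits on C6, an atom that gains a bond. How high is the barrier in each member? Does the change leave its mark on C6-C4 alone, or on C1-C7 at the other end as well? And where, in each case, does the charge sit?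

For the energies, the level is ωB97M-V/def2-TZVP//B3LYP-D3(BJ)/def2-SVP in the gas phase, the energies are given in electronic energy and a barrier is counted from the separated molecules, unless something else is named. In the calculation, going from the acetyl member to the vinyl member lowers the barrier in electronic energy above the separated molecules at ωB97M-V/def2-TZVP//B3LYP-D3(BJ)/def2-SVP in the gas phase by 4.8 kcal/mol, from 7.2 kcal/mol to 2.4 kcal/mol.

Now to the transition state of each member. By bond order is meant the Wiberg bond order in the IAO basis, by charge the IAO charge, at B3LYP-D3(BJ)/def2-SVP. The bond on the changed atom, C6-C4, comes up for inspection, then C1-C7 at the other end. How far has each of them come? The transition state is early in both members, and the two members are about the same in the share of its change in bond order that C6-C4 has made, the share of its change in bond order that C1-C7 has made and the charge on C7, all at the transition state. The optimised structures add that C1-C7 and C6-C4 are about equally far along at the transition state of the vinyl member.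

What of the atom that bears the changed group? Here the charge on C6 at the transition state of the acetyl member, -0.19 e, is more negative than that at the transition state of the vinyl member, -0.12 e. The methylene end comes next, and the charge on C1 at the transition state of the acetyl member, -0.21 e, is more positive than that at the transition state of the vinyl member, -0.28 e. On the terminal alkyne carbon, the acetyl member shows a charge of -0.25 e on C4 at the transition state of the acetyl member, and the vinyl member shows a charge of -0.27 e on C4 at the transition state of the vinyl member.

Where the step ends is the next question. The reaction energy in electronic energy between the separate, relaxed molecules of the two sides at ωB97M-V/def2-TZVP//B3LYP-D3(BJ)/def2-SVP in the gas phase for the acetyl member, -70.8 kcal/mol, is higher than that for the vinyl member, -81.7 kcal/mol. For comparison, the barrier in electronic energy above the separated molecules at B3LYP-D3(BJ)/def2-SVP in the gas phase for the vinyl member, 0.5 kcal/mol, is lower than that for the acetyl member, 4.1 kcal/mol.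

Does the charge on C1 at the transition state go along with the barrier here?

In this pair the lower barrier in electronic energy above the separated molecules at ωB97M-V/def2-TZVP//B3LYP-D3(BJ)/def2-SVP in the gas phase goes with the more negative charge on C1 at the transition state.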